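The step as drawn, `C[Si](C)(C)O[C:10]1=[C:1](C)[O:8][C:9](=[O:6])[C:7]1=[O:5]>>C[Si](C)(C)O[C:10]([C:1](C)=[O:8])=[C:7]=[O:5].[C-:9]#[O+:6]`, has a methyl group on C1 and a trimethylsilyloxy group on C10, two ring carbons joined by a double bond. The step drawn here, read from left to right, is a loss of carbon monoxide from a furan-2,3-dione to an alpha-oxoketene.

The reactant `C[Si](C)(C)O[C:10]1=[C:1](C)[O:8][C:9](=[O:6])[C:7]1=[O:5]` is a five-membered ring of four carbons and one oxygen. Within it, O8 links C1 to C9, C9 is bonded to C7, and C10 stands between C7 and C1. C9 bears the carbonyl oxygen O6 and C7 bears the carbonyl oxygen O5; neither carbon carries any other group. Two bonds break, O8-C9 and C9-C7, and these are the two ring bonds at C9. C9 leaves with O6 as `[C-:9]#[O+:6]`, where C9-O6 rises to a triple bond, with a formal negative charge on C9 and a formal positive charge on O6. The other product, `C[Si](C)(C)O[C:10]([C:1](C)=[O:8])=[C:7]=[O:5]`, is an open chain. In it, C10 carries the silyloxy group, C1 and C7. O8-C1 rises to a double bond, and O8 is the carbonyl oxygen of an acetyl group made up of C1, O8 and the methyl group. C10-C1 drops to a single bond, and C7-C10 rises to a double bond. No pair of atoms is bonded in the products that was unbonded in the reactant.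

The comparison is of electronic energies in the gas phase; one set of geometries, optimised at B3LYP-D3(BJ)/def2-SVP, serves both levels; a reaction energy is the difference between the separate, relaxed molecules of the two sides. The reaction energy of this step is 28.6 kcal/mol at B3LYP/def2-SVP, 31.2 kcal/mol at B3LYP-D3(BJ)/def2-SVP; the shift is +2.6 kcal/mol. Among the 350 steps counted for this class, shifts run from +2.6 kcal/mol to +3.2 kcal/mol in eight cases of ten, with a median of +3.0 kcal/mol; this step is among those counted and lies at the lower end of that span. Given a further step of the class, the reaction energy at B3LYP-D3(BJ)/def2-SVP is estimated as the one at B3LYP/def2-SVP plus 3.0 kcal/mol, usually to within 0.4 kcal/mol, as far as that span reaches from the median; the margin tells how well the one level can stand in for the other in this class, not how accurate either is. On this step: 28.6 kcal/mol plus 3.0 kcal/mol gives 31.6 kcal/mol; the calculation at B3LYP-D3(BJ)/def2-SVP has 31.2 kcal/mol, a gap of 0.4 kcal/mol, inside the margin.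

How often such an estimate holds was counted on some computed cases of the class; for further cases it may hold less often.

For steps of this kind the more reliable ωB97M-V/def2-TZVP puts the reaction energy about 8 kcal/mol lower than B3LYP-D3(BJ)/def2-SVP does, which would make it about +23 kcal/mol for this step.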